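`F[C:2]1=[CH:3][CH:8]=[CH:1][C@H:5]1[SiH3:4]>>F[C@:2]1([SiH3:4])[CH:3]=[CH:8][CH:1]=[CH:5]1`

`N#CC[C:2]1=[CH:3][CH:8]=[CH:1][C@H:5]1[SiH3:4]>>N#CC[C@:2]1([SiH3:4])[CH:3]=[CH:8][CH:1]=[CH:5]1`

The two reactions drawn here belong to one class: read from left to right, each is a [1,5]-sigmatropic shift of a silyl group around a cyclopentadiene ring.

Common to the fluoro member and the cyanomethyl member is a five-membered carbon ring, running C2, C3, C8, C1, C5, with double bonds at C2-C3 and C8-C1 and a silyl group on C5, the saturated ring carbon, which also carries a hydrogen. In both reactions the Si4-C2 bond forms and the Si4-C5 bond breaks. C5-C1 and C3-C8 rise to double bonds, and C2-C3 and C8-C1 drop to single bonds. The one group that differs stands on C2: a fluorine atom in the fluoro member, and a cyanomethyl group, attached through its methylene carbon, in the cyanomethyl member. C2 is the ring neighbour of C5 and the atom at which the new bond to silicon forms, which places the varied group directly on a reacting atom. Each product is again a cyclopentadiene, now with C2 as the saturated ring carbon, which bears the silyl group and the fluorine atom or the cyanomethyl group.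

For either member a barrier is the height above the reactant at its lowest located minimum; all barriers here are electronic energies in the gas phase; which barrier is the lower is said only for gaps over 1.0 kcal/mol; the geometries come from B3LYP-D3(BJ)/def2-SVP for both levels. At B3LYP/def2-SVP, the fluoro member has a barrier of 20.2 kcal/mol and the cyanomethyl member one of 16.4 kcal/mol: the cyanomethyl member has the lower one, by 3.8 kcal/mol. At B3LYP-D3(BJ)/def2-SVP the calculation gives 19.8 kcal/mol for the fluoro member and 15.4 kcal/mol for the cyanomethyl member: the two lie 4.4 kcal/mol apart, and the cyanomethyl member has the lower barrier. From B3LYP/def2-SVP to B3LYP-D3(BJ)/def2-SVP the fluoro member's barrier moves by -0.4 kcal/mol and the cyanomethyl member's by -1.0 kcal/mol; with its sign, as the cyanomethyl member's barrier less the fluoro member's, the gap reads -3.8 kcal/mol and then -4.4 kcal/mol: a move of 0.6 kcal/mol. Over 132 counted pairs, made of 107 reactions of this class, the same change of level moves a barrier by 0.8 kcal/mol in the median and a pair's gap by 0.4 kcal/mol, sizes without sign; eight of ten gaps move by 0.6 kcal/mol or less; the order that is called at B3LYP/def2-SVP, in 102 pairs, stands at B3LYP-D3(BJ)/def2-SVP in 94, is turned round in none and is too close to call in 8; the count holds this pair too. As for a further pair of this class, what the gap is at B3LYP/def2-SVP serves as the estimate at B3LYP-D3(BJ)/def2-SVP, and 0.6 kcal/mol is what eight of ten keep within; a barrier by itself moves by 0.8 kcal/mol in the median, at least twice as far as a gap (0.4 kcal/mol); none of these numbers says how accurate either level is. The gap of this pair moves by 0.6 kcal/mol, which lies within the 0.6 kcal/mol of eight in ten; the cyanomethyl member has the lower barrier at B3LYP/def2-SVP and at B3LYP-D3(BJ)/def2-SVP alike: the order holds.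

How often such an estimate holds was counted on some computed cases of the class; for further cases it may hold less often.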